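Which bonds must be made and broken in `C1CC1[N+:3](=[CH2:6])[O-:1].C1[CH:2]=[CH:9]1>>C1CC1[N:3]1[CH2:6][C@H:2]2C[C@H:9]2[O:1]1`, and what barrier does the calculation give for this step?

The step drawn here, read from left to right, is a 1,3-dipolar cycloaddition of a nitrone to an alkene.

C6-C2 and O1-C9 are the two bonds that form. C6-N3 drops to a single bond, and C2-C9 drops to a single bond. The nitrone is the three-atom chain C6, N3, O1: C6 is a methylene end, double-bonded to N3; N3 bears a formal positive charge and a cyclopropyl group; O1 bears a formal negative charge. The alkene is cyclopropene, whose doubly bonded carbons C2 and C9 each carry one hydrogen and share a methylene group as the third ring member. In the neutral product, N3, C6, C2, C9 and O1 make a five-membered ring that shares C2 and C9 with the three-membered ring.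

No structure was relaxed in a solvent model: each such model acts on the gas-phase geometries as they are; the level is B3LYP-D3(BJ)/def2-SVP throughout, and the kind of energy is electronic; each barrier stands above the separated molecules. This step's numbers are for its endo transition state, which lies above the exo one. This step's barrier is 3.9 kcal/mol in a conductor-like polarizable continuum model of acetonitrile and 3.6 kcal/mol in the SMD (solvation model based on density) continuum model of acetonitrile; the shift with the change of model is -0.3 kcal/mol. Taking the 513 counted steps of the class together, the median shift of the barrier is -0.6 kcal/mol; eight of ten lie between -1.0 kcal/mol and -0.1 kcal/mol; this step is one of the counted; it lies within that span. For a further step that belongs to this class, take 0.6 kcal/mol off the value in the conductor-like model of acetonitrile, and the result estimates that step's barrier in the SMD model of acetonitrile; that estimate has a margin of 0.5 kcal/mol (so far does the span reach from its median); that margin is on the change of model alone; the margin of this class is larger than half of its median shift (0.5 kcal/mol against 0.6 kcal/mol): in eight of ten counted steps the barrier shifts the same way, by -1.0 kcal/mol at one end and -0.1 kcal/mol at the other. Worked through for this step, 3.9 kcal/mol less 0.6 kcal/mol equals 3.3 kcal/mol; the barrier computed in the SMD model of acetonitrile is 3.6 kcal/mol, a distance of 0.3 kcal/mol, inside the margin; the barrier in the conductor-like model of acetonitrile, left as it is, lies just as far from the value computed in the SMD model of acetonitrile, 0.3 kcal/mol.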